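How high is the barrier of this step, `CCO[C@@H:9](C)[CH2:2][O:3][C:4](C)=[O:1]>>CCO[C:9](C)=[CH2:2].C[C:4](=[O:3])[OH:1]`, and how much does that number depend on the level of theory?

Let us begin with the ring of atoms in which the bonds change. At the saddle point the reacting atoms form a ring of six atoms: C9, H9, O1, C4, O3 and C2. Walk round it on the left-hand structure. C9 carries H9, a methyl group and the ethoxy oxygen. C2 is the methylene carbon that joins C9 to O3. O3 is bonded to the carbonyl carbon C4, and C4 has its double bond to O1. Now look at the right-hand side, where there are two molecules. The new H9-O1 bond forms, and H9-C9 and C2-O3 break. C9-C2 rises to a double bond, which gives the alkene that keeps the ethoxy group. In the acid, O3-C4 rises to a double bond and C4-O1 drops to a single bond. The step drawn here, read from left to right, is an ester pyrolysis (syn elimination of an acid from a carboxylic or carbonic ester).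

The saddle point and the minima on both sides were optimised at B3LYP-D3(BJ)/def2-SVP in the gas phase. Every other level here is a single point on those geometries. That leaves three questions. How high is the barrier at the geometry's own level? What do the two single points give? How large is the gap between each of them and the geometry's own level?

One convention before any energy: the setting, unless another is named: electronic energy, B3LYP-D3(BJ)/def2-SVP, the gas phase, with a barrier measured from the reactant at its lowest located minimum. At the geometry's own level, the step costs a barrier of 51.6 kcal/mol at B3LYP-D3(BJ)/def2-SVP in the gas phase, in electronic energy, above the reactant at its lowest located minimum. The first single point gives a barrier of 55.3 kcal/mol at B3LYP/6-31G(d)//B3LYP-D3(BJ)/def2-SVP in the gas phase, in electronic energy, above the reactant at its lowest located minimum. The second single point yields a barrier of 51.1 kcal/mol at B3LYP-D3(BJ)/def2-TZVP//B3LYP-D3(BJ)/def2-SVP in the gas phase, in electronic energy, above the reactant at its lowest located minimum.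

Now the energy between the two sides of the step. The geometry's own level assigns it a reaction energy of 12.2 kcal/mol at B3LYP-D3(BJ)/def2-SVP in the gas phase, in electronic energy, between the separate, relaxed molecules of the two sides. The first single point has a reaction energy of 11.1 kcal/mol at B3LYP/6-31G(d)//B3LYP-D3(BJ)/def2-SVP in the gas phase, in electronic energy, between the separate, relaxed molecules of the two sides. The second single point comes to a reaction energy of 7.0 kcal/mol at B3LYP-D3(BJ)/def2-TZVP//B3LYP-D3(BJ)/def2-SVP in the gas phase, in electronic energy, between the separate, relaxed molecules of the two sides.

That leaves the gaps in the barrier, taken in the same order. With B3LYP-D3(BJ)/def2-SVP as the reference, B3LYP/6-31G(d)//B3LYP-D3(BJ)/def2-SVP gives a barrier, counted from the reactant at its lowest located minimum, that is 3.7 kcal/mol higher, in electronic energy in the gas phase. Turning to the second single point, with B3LYP-D3(BJ)/def2-SVP as the reference, B3LYP-D3(BJ)/def2-TZVP//B3LYP-D3(BJ)/def2-SVP moves the barrier, counted from the reactant at its lowest located minimum, by no more than 0.5 kcal/mol, in electronic energy in the gas phase: the two values count as about the same.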